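The methoxymethyl member: `COC[C@H:4](C)[C:8](=O)[N:1]=[N+:9]=[N-:2]>>COC[C@H:4](C)[N:1]=[C:8]=O.[N:9]#[N:2]`. The chloro member: `C[C@H:4](Cl)[C:8](=O)[N:1]=[N+:9]=[N-:2]>>C[C@H:4](Cl)[N:1]=[C:8]=O.[N:9]#[N:2]`. The two reactions shown share their class: either one, taken from left to right as drawn, is a Curtius rearrangement.

One thing differs between the two: C4 carries a methoxymethyl group in the methoxymethyl member and a chlorine atom in the chloro member. In both members the left-hand side is one molecule, an acyl azide, with C4 bonded to the carbonyl carbon C8, C8 bonded to N1, and N1, N9 and N2 forming the azide chain. The right-hand side is two molecules: an isocyanate, with C4 bonded to N1 and N1 to C8, which keeps its oxygen, and molecular nitrogen, made of N9 and N2. New on the right is the C4-N1 bond. C4-C8 and N1-N9 are the two bonds that break. C8-N1, single on the left, rises to a double bond. N9-N2 is drawn double on the left and triple on the right. The varied group stands directly on C4 on both sides, so it is on an atom whose bonds change. In the chloro member the chlorine itself is bonded to C4. In the methoxymethyl member the methylene carbon is bonded to C4, with the ether oxygen next along the chain and a methyl beyond it. On the right the varied group belongs to the isocyanate, and the nitrogen molecule carries no part of it.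

Only the level changes; the reaction energies stay electronic and in the gas phase; two reaction energies within 1.0 kcal/mol of each other are too close to call; otherwise the more negative one is named as the lower; right-hand side less left-hand side, taken between the separate, relaxed molecules of the two sides: that is either member's reaction energy; the structures of reactants and products were optimised once, at B3LYP-D3(BJ)/def2-SVP, and both levels use them.

At B3LYP/def2-SVP, -48.5 kcal/mol is computed as the reaction energy of the methoxymethyl member, -49.7 kcal/mol as that of the chloro member: the chloro member is lower in reaction energy by 1.2 kcal/mol.

For the reaction energy at B3LYP-D3(BJ)/def2-SVP the calculation returns -46.1 kcal/mol for the methoxymethyl member and -46.8 kcal/mol for the chloro member, 0.7 kcal/mol from each other: no lower member is named.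

The difference, the chloro member's reaction energy less the methoxymethyl member's, is what a formal exchange would cost or give: the chloro member's reaction forwards together with the methoxymethyl member's backwards.

The shifts from B3LYP/def2-SVP to B3LYP-D3(BJ)/def2-SVP are +2.4 kcal/mol (the methoxymethyl member) and +2.9 kcal/mol (the chloro member); that takes the difference from -1.2 kcal/mol to -0.7 kcal/mol: a change of 0.5 kcal/mol.

In this class, where 297 pairs of 203 reactions are counted, a reaction energy shifts by 3.1 kcal/mol in the median, a difference by 0.3 kcal/mol (sizes only); eight in ten differences change by 1.0 kcal/mol at most; for the 145 pairs that can be ranked at B3LYP/def2-SVP, the ranking at B3LYP-D3(BJ)/def2-SVP is the same in 126, reversed in none and too close to call in 19; this pair was itself counted.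

Looking ahead to the next pair of this class, the difference at B3LYP/def2-SVP is kept as the estimate at B3LYP-D3(BJ)/def2-SVP, with 1.0 kcal/mol either way covering eight cases out of ten; of the 145 ranked pairs the ranking survives in 126; one reaction energy alone shifts by 3.1 kcal/mol in the median, at least double the 0.3 kcal/mol of a difference; agreement between the two settings is counted; the accuracy of either level is a separate matter.

Held against that rule, this pair's difference changes by 0.5 kcal/mol, within the rule's 1.0 kcal/mol; at B3LYP/def2-SVP the lower reaction energy belongs to the chloro member; at B3LYP-D3(BJ)/def2-SVP the call is too close.

How often such an estimate holds was counted on some computed cases of the class; for further cases it may hold less often.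

The reaction energies are better taken from ωB97M-V/def2-TZVP, which on the same geometries gives -55.1 kcal/mol for the methoxymethyl member and -55.7 kcal/mol for the chloro member.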